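Which groups sit on or next to the reacting atoms in `C[C:1]#[N+:7][CH-:6][C:10](C1OCCO1)=[C:3](C)[CH3:9]>>C/[CH:1]=[N:7]/[CH:6]=[C:10](/C1OCCO1)[C:3](C)=[CH2:9]`?

As drawn, from left to right, this step is a [1,6] shift of hydrogen from a methyl group, cis to the dipole on the far carbon of the vinyl group, to the nitrile carbon of a C-vinyl nitrile ylide, giving a 2-azatriene.

C1 carries a methyl group and is triply bonded to N7, which bears the formal positive charge. N7 is bonded to C6, a CH carbon with the formal negative charge. C6 is joined to C10. C10 carries the dioxolane group, attached through the carbon between its two oxygen atoms, and is double-bonded to C3. C3 carries two methyl groups; C9 is the carbon of one of them, and H9 is one of its hydrogens.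

Which bonds to hydrogen change? H9 passes from C9 to C1: H9-C9 breaks and H9-C1 forms.

Which bonds between carbons change? C9-C3 rises to a double bond, and C9 becomes a methylene end. C3-C10 drops to a single bond. C10-C6 rises to a double bond.

What is drawn at nitrogen in the product? N7 is double-bonded to C1, which now bears the former H9 beside its methyl group, and N7 carries no formal charge.

The structures are the gas-phase ones throughout, and a solvent model is laid on them in single-point calculations; every barrier here is an electronic energy at B3LYP-D3(BJ)/def2-SVP; every barrier is taken from the reactant at its lowest located minimum.

For this step a barrier of 9.6 kcal/mol in the gas phase stands beside one of 10.4 kcal/mol in a conductor-like polarizable continuum model of toluene, and the shift is +0.8 kcal/mol.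

Looking at all 166 counted steps of this class, the median shift of the barrier is +0.6 kcal/mol; eight of ten lie between +0.4 kcal/mol and +0.8 kcal/mol; this step does not belong to those counted and lies at the upper edge of that span.

Should a further step of the class come up, add 0.6 kcal/mol to the value in the gas phase, and the result estimates that step's barrier in the conductor-like model of toluene, the margin being 0.2 kcal/mol, the span's greatest distance from the median; the margin tells how well the one medium's barrier can stand in for the other's, nothing on the continuum model's accuracy.

For the step at hand, 9.6 kcal/mol plus 0.6 kcal/mol gives 10.2 kcal/mol, while the conductor-like model of toluene gives 10.4 kcal/mol; the gap, 0.2 kcal/mol, lies inside the margin; without the 0.6 kcal/mol of the rule the gap is 0.8 kcal/mol.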